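What does swapping the difluoromethyl group on the aldehyde for an oxazol-2-yl group do to this ring closure?

Start with what the drawing shows. The difluoromethyl member runs `Cl/[CH:6]=[CH:8]\[CH:2]=[CH2:3].FC(F)[CH:7]=[O:5]>>FC(F)[C@H:7]1[CH2:3][CH:2]=[CH:8][C@@H:6](Cl)[O:5]1`. The diene `[CH2:3]=[CH:2]/[CH:8]=[CH:6]\Cl` carries chlorine on its end carbon C6, and its other end, C3, is a methylene. The aldehyde `[O:5]=[CH:7]C(F)F` has the difluoromethyl group directly on the carbonyl carbon C7. In the other member the aldehyde is `[O:5]=[CH:7]c1ncco1`, and C7 is joined to the ring carbon that stands between the ring nitrogen and the ring oxygen. The change sits on an atom that gains a bond. C3-C7 forms and C6-O5 forms in the same step, and the product has a ring of six atoms. C7-O5 drops to a single bond, C3-C2 and C8-C6 drop to single bonds, and C2-C8 rises to a double bond.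

The forecaster reasoned that the diene would push electron density into the carbonyl. It reasoned that anything making C7 more electrophilic should lower the barrier. The forecaster expected the two fluorines to pull density hard from the carbonyl, with no conjugation to interfere. The forecaster thought the oxazol-2-yl group would lower the carbonyl's empty orbital somewhat through conjugation. It argued that this conjugation would stabilize the starting aldehyde and would be partly lost in the transition state. The forecaster concluded that the difluoromethyl aldehyde would have the lower barrier, and it guessed a size for the gap.

Unless the sentence names something else, read every energy as electronic energy at ωB97M-V/def2-TZVP on geometries from B3LYP-D3(BJ)/def2-SVP in the gas phase and every barrier as measured from the separated molecules. The members are compared by their exo transition states, and the endo ones are left out. On the order of the two members: the blind forecast that the difluoromethyl member would have the lower barrier holds: the barrier in electronic energy above the separated molecules at ωB97M-V/def2-TZVP//B3LYP-D3(BJ)/def2-SVP in the gas phase for the oxazol-2-yl member, 29.9 kcal/mol, is higher than that for the difluoromethyl member, 26.3 kcal/mol. The blind forecast of 2.0 kcal/mol for the gap by which the difluoromethyl member would lie below the other, both barriers taken in electronic energy above the separated molecules at ωB97M-V/def2-TZVP//B3LYP-D3(BJ)/def2-SVP in the gas phase, came out 1.6 kcal/mol too small, which counts as a hit. With the oxazol-2-yl group on C7, the barrier in electronic energy above the separated molecules at ωB97M-V/def2-TZVP//B3LYP-D3(BJ)/def2-SVP in the gas phase of the oxazol-2-yl member lies 3.6 kcal/mol above that of the difluoromethyl member.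

Next, open up the two transition states. Bond orders are Wiberg bond orders in the IAO basis and charges are IAO charges, at B3LYP-D3(BJ)/def2-SVP. The group that was changed stands on C7. The bond to ask about is C3-C7, and then C6-O5, along with the charges at their ends. The two members are about the same in the mean share of their change in bond order that the two forming bonds have made, the charge on C3, the charge on C6, the charge on C7 and the charge on O5, all at the transition state. The transition state is early in both members.

How evenly do the two forming bonds change? The synchronicity at the transition state of the difluoromethyl member, 0.83, is smaller than that at the transition state of the oxazol-2-yl member, 0.93.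

The step ends in the products `FC(F)[C@H]1CC=C[C@@H](Cl)O1` and `Cl[C@H]1C=CC[C@@H](c2ncco2)O1`, and the reaction energy in electronic energy between the separate, relaxed molecules of the two sides at ωB97M-V/def2-TZVP//B3LYP-D3(BJ)/def2-SVP in the gas phase for the oxazol-2-yl member, -31.5 kcal/mol, is higher than that for the difluoromethyl member, -33.1 kcal/mol. For the method behind the geometries, the barrier in electronic energy above the separated molecules at B3LYP-D3(BJ)/def2-SVP in the gas phase for the oxazol-2-yl member, 24.6 kcal/mol, is higher than that for the difluoromethyl member, 19.7 kcal/mol.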